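`C1O[C@@H]2[C@H]1[O:8][CH2:9]2`

Three bonds carry the drawn change in this case. H9a-H9b forms, C9-H9a breaks and C9-H9b breaks. Both hydrogens leave from one and the same carbon, C9, a ring methylene group whose neighbour in the ring is the oxygen O8. The whole reaction, with labels on the reacting atoms, is `C1O[C@@H]2[C@H]1[O:8][CH2:9]2>>C1O[C@@H]2[C@H]1[O+:8]=[C-:9]2.[H][H]`.

The reactant `C1O[C@H]2[CH2:9][O:8][C@@H]12` is a bicyclic diether built of two four-membered rings that share one carbon-carbon bond; each ring holds one oxygen. The products are dihydrogen, `[H][H]`, and `[C-:9]1=[O+:8][C@H]2CO[C@@H]12`. In that second product C9 bears no hydrogen at all. It is drawn with a formal negative charge, O8 with a formal positive charge, and C9-O8 rises to a double bond. The bicyclic skeleton is otherwise written unchanged on both sides of the arrow. The reacting atoms C9, H9a and H9b form a ring of three atoms at the transition state.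

The drawn structures leave several matters open. Does the elimination pass through any stage of its own between reactant and products? Where along the path does the transition state lie? How do the two hydrogens stand relative to C9 and to each other on the way up and at the far end? How high is the barrier?

Two conventions are needed to follow the path. Throughout, bond orders are Wiberg bond orders in the IAO basis. As for the energies, the level is B3LYP-D3(BJ)/def2-SVP in the gas phase and the energies are given in electronic energy, unless something else is named; a barrier is counted from the minimum at the reactant end of the path.

On the question of stages, the calculation gives a plain result: the path has a single stage.

The thing to look at on the reactant side of the summit is the triangle of C9, H9a and H9b, namely the distance between the two hydrogens and the two distances to carbon. The calculation finds that at 25% of the stretch of the path in which the bonds change the electronic energy at B3LYP-D3(BJ)/def2-SVP in the gas phase is 84.5 kcal/mol above the minimum at the reactant end of the path, with H9a-H9b at 1.17 Å (bond order 0.14), C9-H9a at 1.68 Å (0.68), C9-H9b at 1.14 Å (0.79).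

The location of the summit is the next question. In the calculated path the transition state lies at 43% of the stretch of the path in which the bonds change. A second way of placing it goes by the bond orders, and judged by how far the bond changes have come, the transition state is central. For one pair of the changing bonds a direct comparison is available, and at the transition state, C9-H9b and H9a-H9b are about equally far along. For the remaining pairs the calculation offers no such comparison, and none is drawn in this discussion.

The height of the summit is what the elimination costs. The path itself shows a barrier of 91.2 kcal/mol in electronic energy above the minimum at the reactant end of the path at B3LYP-D3(BJ)/def2-SVP in the gas phase. A single-point evaluation on the same geometries yields a barrier of 94.1 kcal/mol in electronic energy above the minimum at the reactant end of the path at ωB97M-V/def2-TZVP//B3LYP-D3(BJ)/def2-SVP in the gas phase.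

What remains is the product end. There the points of interest are the hydrogen-hydrogen distance, the separation of each hydrogen from C9, and the energy at which the path stands once the bond changes are all but complete. According to the calculation, at 98% of the stretch of the path in which the bonds change the electronic energy at B3LYP-D3(BJ)/def2-SVP in the gas phase is 83.6 kcal/mol above the minimum at the reactant end of the path, with H9a-H9b at 0.78 Å (bond order 0.92), C9-H9a at 2.63 Å (0.06), C9-H9b at 2.01 Å (0.08).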